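`O=[c:3]1[o:5][c:1](-c2ccccc2Cl)[n:2][s:6]1`

Which of the bonds C1-O5, S6-C3, C1-N2 and C3-O5 are broken, and which gain order, in `O=[c:3]1[o:5][c:1](-c2ccccc2Cl)[n:2][s:6]1>>O=[C:3]=[O:5].Clc1ccccc1[C:1]#[N+:2][S-:6]`?

The step drawn here, read from left to right, is a loss of carbon dioxide from a 1,3,4-oxathiazol-2-one to a nitrile sulfide.

What is the molecule on the left? It is a five-membered ring of C1, N2, S6, C3 and O5, with C1 bonded to N2 and O5, and C3 bonded to S6 and O5. C3 also carries a carbonyl oxygen outside the ring. C1 carries a phenyl ring, which has a chlorine on the carbon next to its point of attachment.

What stands on the right? There are two separate molecules. One is carbon dioxide, with C3 between O5 and the carbonyl oxygen. The other is an open chain: the chlorophenyl group on C1, then N2, then S6 at the end. This chain is drawn with a formal positive charge on N2 and a formal negative charge on S6.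

Which bonds are gone, and which are new? C1-O5 and S6-C3 break, and no bond forms between atoms that were apart. C3-O5 rises to a double bond. C1-N2 is drawn as a triple bond on the product side.

Both levels are run on one set of geometries, from B3LYP-D3(BJ)/def2-SVP; electronic energies in the gas phase are used throughout; reaction energies are differences between the separate, relaxed molecules of the two sides.

From B3LYP/def2-SVP to B3LYP-D3(BJ)/def2-SVP this step's reaction energy goes from 5.4 kcal/mol to 10.4 kcal/mol, a shift of +5.0 kcal/mol.

Over 261 counted steps of this class, the shift has its median at +4.8 kcal/mol; +4.5 kcal/mol to +5.3 kcal/mol holds eight of ten; this step is among those counted and lies inside that span.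

Given a further step of the class, its reaction energy at B3LYP/def2-SVP plus 4.8 kcal/mol stands for the one at B3LYP-D3(BJ)/def2-SVP; the margin is 0.5 kcal/mol, that span's farthest reach from its median; the margin tells how well the one level can stand in for the other in this class, not how accurate either is.

Worked on this step, 5.4 kcal/mol plus 4.8 kcal/mol makes 10.2 kcal/mol, against 10.4 kcal/mol at B3LYP-D3(BJ)/def2-SVP; 0.2 kcal/mol apart, inside the margin.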